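`C[C:7]1=[CH:2][CH:9](O)[C:8](=O)C1`

Four atoms carry the whole change in this step, and at the saddle point they close into a ring: C7, C2, C9 and C8. In the reactant `C[C:7]1=[CH:2][CH:9](O)[C:8](=O)C1` these atoms belong to a five-membered carbocycle. C7 bears the methyl group and is joined to C2 by a double bond. C9 carries the hydroxyl group and stands between C2 and the carbonyl carbon C8. A methylene group links C8 back to C7. In the product `C[C:7]1(/[CH:2]=[CH:9]/O)C[C:8]1=O` the acyl carbon has moved across the allyl unit. C9-C8 breaks and C8-C7 forms, so C7, C8 and the methylene carbon now make a three-membered ring that keeps the carbonyl group. C7-C2 drops to a single bond, while C9-C2 rises to a double bond, and the hydroxyl group ends on an open enol side chain attached to C7.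

The saddle point and the minima on both sides of it were optimised at B3LYP-D3(BJ)/def2-SVP; the other levels enter as single points on those structures. Two things are open for this case. How high is the climb to a four-membered arrangement of reacting atoms? And how much does that number move when the level is changed?

The convention comes first: barriers are counted from the minimum at the reactant end of the path; unless something else is named they are given in electronic energy, in the gas phase, at B3LYP-D3(BJ)/def2-SVP.

The shifts are taken before the absolute values, beginning with the dispersion term. For this saddle point the calculation finds that at B3LYP-D3(BJ)/def2-SVP, in electronic energy, the D3(BJ) dispersion term moves the barrier, counted from the minimum at the reactant end of the path, by 0.0 kcal/mol, which counts as about the same. The second change goes to the remaining level. Here, set against B3LYP-D3(BJ)/def2-SVP, ωB97M-V/def2-TZVP//B3LYP-D3(BJ)/def2-SVP raises the barrier, counted from the minimum at the reactant end of the path, by 5.6 kcal/mol, both in electronic energy in the gas phase.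

With the shifts in hand, the barriers can be set side by side, each being what the calculation gives for this one saddle point: keeping the structures of the saddle point and of the minima on both sides as B3LYP-D3(BJ)/def2-SVP gave them, the barrier in electronic energy above the minimum at the reactant end of the path in the gas phase is 67.5 kcal/mol at B3LYP-D3(BJ)/def2-SVP, 67.5 kcal/mol at B3LYP/def2-SVP and 73.1 kcal/mol at ωB97M-V/def2-TZVP.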